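`OC[C:1](COC/[CH:7]=[CH:6]/[CH:8]=[CH2:3])=[CH2:5]`

In the open chain, C1 carries a hydroxymethyl group and is joined by a double bond to a methylene end, C5. A tether of carbon, oxygen and carbon runs from C1 to C7. C7 is the start of a conjugated diene, whose four carbons are C7, C6, C8 and C3, with a methylene end at C3. The step as drawn is `OC[C:1](COC/[CH:7]=[CH:6]/[CH:8]=[CH2:3])=[CH2:5]>>OC[C@:1]12COC[C@@H:7]1[CH:6]=[CH:8][CH2:3][CH2:5]2`. The step drawn here, read from left to right, is an intramolecular Diels-Alder reaction. C3-C5 forms and C7-C1 forms. C8-C6 rises to a double bond, while C3-C8, C6-C7 and C5-C1 each drop to a single bond. The product holds a five-membered ring with the oxygen in it, fused to a six-membered carbon ring. The ring fusion at the transition state is trans.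

The forecaster judged the dienophile to be electronically unactivated. It reasoned that the rate would rely on the tether and its entropic advantage. The forecaster expected a barrier below that of an intermolecular case, since the tether should hold the diene near the dienophile. It thought the substitution at C1 would push the barrier up again. For the reaction energy, the forecaster reasoned that two pi bonds would become two sigma bonds in a strongly favourable exchange. It expected part of that gain to be lost to the five-membered ether ring, the new quaternary centre and the trans fusion.

The next question is the height of the climb, and that height depends on the quantity quoted. The level is ωB97M-V/def2-TZVP//B3LYP-D3(BJ)/def2-SVP in the gas phase, the energies are given in electronic energy and a barrier is counted from the reactant at its lowest located minimum, unless something else is named. The calculation gives a barrier that comes to 26.6 kcal/mol in electronic energy above the reactant at its lowest located minimum at ωB97M-V/def2-TZVP//B3LYP-D3(BJ)/def2-SVP in the gas phase. The blind forecast of 27.0 kcal/mol for the barrier in electronic energy above the reactant at its lowest located minimum at ωB97M-V/def2-TZVP//B3LYP-D3(BJ)/def2-SVP in the gas phase was 0.4 kcal/mol too high, which counts as a hit.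

Zero-point energy comes next, with a barrier that comes to 27.3 kcal/mol in electronic energy with zero-point energy above the reactant at its lowest located minimum at ωB97M-V/def2-TZVP//B3LYP-D3(BJ)/def2-SVP in the gas phase. The barrier, counted from the reactant at its lowest located minimum, moves by 0.7 kcal/mol when electronic energy with zero-point energy takes the place of electronic energy at B3LYP-D3(BJ)/def2-SVP in the gas phase: the two values count as about the same. Enthalpy brings a barrier that comes to 25.9 kcal/mol in enthalpy above the reactant at its lowest located minimum at ωB97M-V/def2-TZVP//B3LYP-D3(BJ)/def2-SVP in the gas phase. The barrier, counted from the reactant at its lowest located minimum, moves by 0.7 kcal/mol when enthalpy takes the place of electronic energy at B3LYP-D3(BJ)/def2-SVP in the gas phase: the two values count as about the same.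

The free energy of activation is the difference in free energy between the transition state and the reactant, the quantity that enters the rate constant. The harmonic treatment yields a barrier that comes to 30.6 kcal/mol in free energy (harmonic, 1 atm) above the reactant at its lowest located minimum at ωB97M-V/def2-TZVP//B3LYP-D3(BJ)/def2-SVP in the gas phase. The barrier, counted from the reactant at its lowest located minimum, rises by 4.0 kcal/mol when free energy (harmonic, 1 atm) takes the place of electronic energy at B3LYP-D3(BJ)/def2-SVP in the gas phase. Treating the low modes after Grimme yields a barrier that comes to 29.5 kcal/mol in free energy (low modes after Grimme, 1 atm) above the reactant at its lowest located minimum at ωB97M-V/def2-TZVP//B3LYP-D3(BJ)/def2-SVP in the gas phase. The barrier, counted from the reactant at its lowest located minimum, rises by 2.9 kcal/mol when free energy (low modes after Grimme, 1 atm) takes the place of electronic energy at B3LYP-D3(BJ)/def2-SVP in the gas phase. For the molar standard state, the harmonic treatment has a barrier that comes to 30.6 kcal/mol in free energy (harmonic, 1 M) above the reactant at its lowest located minimum at ωB97M-V/def2-TZVP//B3LYP-D3(BJ)/def2-SVP in the gas phase. In that same standard state, the low-mode treatment has a barrier that comes to 29.5 kcal/mol in free energy (low modes after Grimme, 1 M) above the reactant at its lowest located minimum at ωB97M-V/def2-TZVP//B3LYP-D3(BJ)/def2-SVP in the gas phase.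

The step has a reaction energy that comes to -33.5 kcal/mol in electronic energy between the minima at the two ends of the path at B3LYP-D3(BJ)/def2-SVP in the gas phase. The same path has a reaction energy that comes to -37.8 kcal/mol in electronic energy between the minima at the two ends of the path at ωB97M-V/def2-TZVP//B3LYP-D3(BJ)/def2-SVP in the gas phase. The step also has a reaction energy that comes to -32.3 kcal/mol in electronic energy between the reactant and the product, each at its lowest located minimum at ωB97M-V/def2-TZVP//B3LYP-D3(BJ)/def2-SVP in the gas phase. The blind forecast of -33.0 kcal/mol for the reaction energy in electronic energy between the reactant and the product, each at its lowest located minimum at ωB97M-V/def2-TZVP//B3LYP-D3(BJ)/def2-SVP in the gas phase was 0.7 kcal/mol too low, which counts as a hit.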